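As drawn, the reactant `C/[N:3]=[C:2](\C)[C:5](=[O:8])[NH:1]C` carries an imine and an amide side by side. The imine carbon C2 bears a methyl group and is bonded directly to the carbonyl carbon C5. The imine nitrogen N3 bears a methyl group. The amide nitrogen N1 bears a methyl group and one hydrogen, and O8 is the carbonyl oxygen on C5. In the product `C[NH:1][N:3](C)[C:2](C)=[C:5]=[O:8]` the nitrogen N1 has left the carbonyl carbon and sits on N3. The bond N1-N3 forms and the bond N1-C5 breaks. What remains of the carbonyl unit is drawn as a ketene, in which C5-C2 rises to a double bond, while C2-N3 drops to a single bond. The atoms N1, C5, C2 and N3 make up a four-membered ring at the transition state, and O8 stands outside that ring.

From the structures alone, the forecaster reasoned that a stabilised amide would be traded for a ketene and a nitrogen-nitrogen single bond at great cost. The forecaster argued that repulsion between the lone pairs on the two approaching nitrogens would add to that cost. A costly step through a tight ring should, it reasoned, place the transition state late and put the barrier above the reaction energy. The forecaster pictured the migration as a shift with no intermediate, so that the path would run in one stage. Within that stage the forecaster expected N1-C5 to change before N1-N3, with ketene character expected to develop before the new bond.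

Two conventions are needed for following the path: the level is B3LYP-D3(BJ)/def2-SVP in the gas phase and the energies are given in electronic energy, unless something else is named; a barrier is counted from the minimum at the reactant end of the path, and bond orders are Wiberg bond orders in the IAO basis.

The place to look is the top of the profile, where both distances from N1 matter: at 42% of the stretch of the path in which the bonds change the electronic energy at B3LYP-D3(BJ)/def2-SVP in the gas phase is 89.8 kcal/mol above the minimum at the reactant end of the path, with N1-N3 at 1.82 Å (bond order 0.64), N1-C5 at 1.56 Å (0.80). The climb to this point comes out as an 89.8 kcal/mol barrier in electronic energy above the minimum at the reactant end of the path at B3LYP-D3(BJ)/def2-SVP in the gas phase. A single-point evaluation on the same geometry yields a 92.0 kcal/mol barrier in electronic energy above the minimum at the reactant end of the path at ωB97M-V/def2-TZVP//B3LYP-D3(BJ)/def2-SVP in the gas phase. On the height of the barrier, the blind forecast of 55.0 kcal/mol for the barrier in electronic energy above the minimum at the reactant end of the path at B3LYP-D3(BJ)/def2-SVP in the gas phase was 34.8 kcal/mol too low.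

Where does this saddle point stand relative to the bond changes? The blind forecast that the transition state would be late does not hold: judged by how far the bond changes have come, the transition state is central.

Beyond the saddle point the question is where N1 comes to rest relative to N3 and C5, and what energy the system retains there. At the product end of the bond-changing stretch, at 100% of the stretch of the path in which the bonds change the electronic energy at B3LYP-D3(BJ)/def2-SVP in the gas phase is 63.3 kcal/mol above the minimum at the reactant end of the path, with N1-N3 at 1.42 Å (bond order 0.99), N1-C5 at 2.24 Å (0.15).

Two questions about the course of the path remain. Regarding its overall form, the blind forecast that the path would run in one stage holds: the path has a single stage. As to the sequence of the two bonds at N1, the forecast that N1-C5 would change before N1-N3 along the path has the numbers leaning against it: at the saddle point they put N1-N3 ahead, though not by enough on every measure for a firm call.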